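Start with the two partners: `[CH:7]#[N+:6][CH2-:4]` and `C/[CH:9]=[CH:2]/CC#N`. Along the three-atom partner, C7 is an end carbon with one hydrogen, N6 in the middle bears the positive charge, and C4 is a methylene end with the negative charge. In the alkene partner, C9 carries a methyl group, and C2 carries a methylene group bearing the cyano group. The product is `C[C@@H:9]1[CH:7]=[N:6][CH2:4][C@H:2]1CC#N`. C7-C9 forms, C4-C2 forms, C7-N6 drops to a double bond, and C9-C2 drops to a single bond. The drawn product has a five-membered ring of C9, C7, N6, C4 and C2. As drawn, from left to right, this step is a 1,3-dipolar cycloaddition of a nitrile ylide to an alkene.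

When I plan around a barrier, I want to know which barrier I am being quoted. How high is the climb to the saddle point for these two new bonds? What happens to that figure when heat terms come in, when the method changes, and when solvent is added?

Unless something else is named, an energy here is an electronic energy at ωB97M-V/def2-TZVP on geometries from B3LYP-D3(BJ)/def2-SVP in the gas phase and a barrier is counted from the separated molecules. For the bare electronic energy, the calculation finds a 9.2 kcal/mol barrier above the separated molecules, in electronic energy at ωB97M-V/def2-TZVP//B3LYP-D3(BJ)/def2-SVP in the gas phase. Zero-point energy is the vibrational energy a molecule keeps even at absolute zero. With that term included, the saddle point stands at a 10.6 kcal/mol barrier above the separated molecules, in electronic energy with zero-point energy at ωB97M-V/def2-TZVP//B3LYP-D3(BJ)/def2-SVP in the gas phase. Enthalpy is the next kind, with a 10.0 kcal/mol barrier above the separated molecules, in enthalpy at ωB97M-V/def2-TZVP//B3LYP-D3(BJ)/def2-SVP in the gas phase. Free energy comes after that, with a 22.1 kcal/mol barrier above the separated molecules, in free energy (harmonic, 1 atm) at ωB97M-V/def2-TZVP//B3LYP-D3(BJ)/def2-SVP in the gas phase. The treatment of the low modes is another choice, and it leads to a 22.7 kcal/mol barrier above the separated molecules, in free energy (low modes after Grimme, 1 atm) at ωB97M-V/def2-TZVP//B3LYP-D3(BJ)/def2-SVP in the gas phase. The standard state is the remaining choice, which leaves a 20.2 kcal/mol barrier above the separated molecules, in free energy (harmonic, 1 M) at ωB97M-V/def2-TZVP//B3LYP-D3(BJ)/def2-SVP in the gas phase and a 20.8 kcal/mol barrier above the separated molecules, in free energy (low modes after Grimme, 1 M) at ωB97M-V/def2-TZVP//B3LYP-D3(BJ)/def2-SVP in the gas phase.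

Now keep the geometries and change the method. On the geometries optimised at B3LYP-D3(BJ)/def2-SVP, the saddle point's and those of the minima on both sides, the barrier in electronic energy above the separated molecules in the gas phase comes to 6.3 kcal/mol at B3LYP-D3(BJ)/def2-SVP, 4.8 kcal/mol at B3LYP-D3(BJ)/6-31G(d), 6.5 kcal/mol at M06-2X/6-31G(d), 5.4 kcal/mol at PBE0-D3(BJ)/def2-SVP and 9.2 kcal/mol at ωB97M-V/def2-TZVP. Taking these one at a time, in electronic energy in the gas phase, the change from B3LYP-D3(BJ)/def2-SVP to B3LYP-D3(BJ)/6-31G(d)//B3LYP-D3(BJ)/def2-SVP lowers the barrier, counted from the separated molecules, by 1.5 kcal/mol. In electronic energy in the gas phase, the change from B3LYP-D3(BJ)/def2-SVP to M06-2X/6-31G(d)//B3LYP-D3(BJ)/def2-SVP moves the barrier, counted from the separated molecules, by 0.2 kcal/mol: the two values count as about the same. In electronic energy in the gas phase, the change from B3LYP-D3(BJ)/def2-SVP to PBE0-D3(BJ)/def2-SVP//B3LYP-D3(BJ)/def2-SVP moves the barrier, counted from the separated molecules, by 0.9 kcal/mol: the two values count as about the same.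

Two solvents remain, each treated with two continuum models. The barrier, counted from the separated molecules, rises by 1.3 kcal/mol on the way from the gas phase into a conductor-like polarizable continuum model of acetonitrile, at B3LYP-D3(BJ)/def2-SVP, in electronic energy. The barrier, counted from the separated molecules, rises by 1.3 kcal/mol on the way from the gas phase into the SMD (solvation model based on density) continuum model of acetonitrile, at B3LYP-D3(BJ)/def2-SVP, in electronic energy. The barrier, counted from the separated molecules, moves by 0.8 kcal/mol on the way from the gas phase into a conductor-like polarizable continuum model of toluene, at B3LYP-D3(BJ)/def2-SVP, in electronic energy: the two values count as about the same. The barrier, counted from the separated molecules, moves by 0.7 kcal/mol on the way from the gas phase into the SMD (solvation model based on density) continuum model of toluene, at B3LYP-D3(BJ)/def2-SVP, in electronic energy: the two values count as about the same.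

And where does the step lead? The step has a -65.0 kcal/mol reaction energy between the minima at the two ends of the path, in electronic energy at B3LYP-D3(BJ)/def2-SVP in the gas phase. The step shows a -72.4 kcal/mol reaction energy between the minima at the two ends of the path, in electronic energy at ωB97M-V/def2-TZVP//B3LYP-D3(BJ)/def2-SVP in the gas phase.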